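`N#CC[N:3]=[N+:7]=[N-:5].N#C[C:6](C#N)=[CH2:4]>>N#CC[N:3]1[N:7]=[N:5][CH2:4][C:6]1(C#N)C#N`

`C[Si](C)(C)[N:3]=[N+:7]=[N-:5].N#C[C:6](C#N)=[CH2:4]>>C[Si](C)(C)[N:3]1[N:7]=[N:5][CH2:4][C:6]1(C#N)C#N`

The pair shown is made of two reactions of a single class: from left to right as drawn, a 1,3-dipolar cycloaddition of an azide to an alkene each time.

The single change between the two structures is the group on N3: cyanomethyl in the cyanomethyl member, trimethylsilyl in the trimethylsilyl member. On the left-hand side of each reaction stand two separate molecules: the azide, a chain of N3, N7 and N5 with a positive formal charge on N7 and a negative one on N5, and the alkene, whose C6 carries two cyano groups and whose C4 is a methylene end. On the right-hand side stands one molecule, with a ring of five atoms: N3, N7, N5, C4 and C6. The right-hand side has two bonds that the left-hand side has not: N3-C6 and N5-C4. The C6-C4 double bond drops to a single bond, and the N3-N7 double bond drops to a single bond. The formal charges on N7 and N5 are gone. In the cyanomethyl member the group is bonded to N3 through its methylene carbon, in the trimethylsilyl member through silicon. On each side the group sits on N3, an atom whose bonds change; on the right-hand side N3 is a ring atom next to C6, and the group stands outside the ring.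

Neither kind of energy has structures of its own: structures and harmonic frequencies are those of B3LYP-D3(BJ)/def2-SVP; reaction energies are ranked with their signs, the more negative being the lower, and not ranked at 1.0 kcal/mol or less apart; neither the level nor the medium changes: each number is a reaction energy at B3LYP-D3(BJ)/def2-SVP in the gas phase; both reaction energies are defined alike: the difference between the separate, relaxed molecules of the two sides, with the left-hand side subtracted; in the free energies the temperature is 298.15 K and each molecule is an ideal gas at 1 atm; where two molecules become one, the free motion of two is traded for vibration in one, and the entropy so lost puts the reaction energy in free energy above the electronic one.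

In electronic energy the reaction energy of the cyanomethyl member is -17.6 kcal/mol and that of the trimethylsilyl member -15.4 kcal/mol: a difference of 2.2 kcal/mol, and the cyanomethyl member lies lower.

In free energy the cyanomethyl member shows a reaction energy of -1.5 kcal/mol, the trimethylsilyl member one of 1.3 kcal/mol: the cyanomethyl member is lower in reaction energy by 2.8 kcal/mol.

Subtracting the cyanomethyl member's reaction energy from the trimethylsilyl member's gives the energy of a formal exchange: the trimethylsilyl member's reaction forwards, the cyanomethyl member's backwards.

Between electronic energy and free energy the shifts in reaction energy are +16.1 kcal/mol for the cyanomethyl member, +16.7 kcal/mol for the trimethylsilyl member; that takes the difference from +2.2 kcal/mol to +2.8 kcal/mol: a change of 0.6 kcal/mol.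

For this class the count runs over 490 pairs, which draw on 505 reactions: 0.4 kcal/mol is the median size of a difference's change, 17.6 kcal/mol that of a reaction energy's shift; in eight pairs out of ten the change is 0.7 kcal/mol or less; ranking is possible in electronic energy for 350 pairs: in free energy the ranking comes out the same in 320, opposite in 1, too close to call in 29; this pair was itself counted.

If the pair is a new one of this class, take the difference in free energy to be its value in electronic energy: within 0.7 kcal/mol of that value eight times out of ten; in 320 of the 350 ranked pairs the lower member stays the same; single reaction energies are shifted at least twice as much, 17.6 kcal/mol against 0.4 kcal/mol in the median; the counts compare one setting with the other and give no verdict on the harmonic treatment.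

This pair's own difference changes by 0.6 kcal/mol between the two settings, within the rule's 0.7 kcal/mol; in electronic energy as in free energy, the lower reaction energy belongs to the cyanomethyl member.

How often such an estimate holds was counted on some computed cases of the class; for further cases it may hold less often.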